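Two bonds have to be made in `[N-:2]=[N+:5]=[O:3].COC(OC)[CH:7]=[CH2:1]>>COC(OC)[C@@H:7]1[N:2]=[N:5][O:3][CH2:1]1`: O3-C1 and N2-C7. Nitrous oxide, `[N-:2]=[N+:5]=[O:3]`, supplies three of the ring atoms: O3 and N2 at its two ends, with N5 between them. The alkene `COC(OC)[CH:7]=[CH2:1]` supplies the other two: C1, a methylene end, and C7, which carries the carbon with the two methoxy groups. As drawn, N2 bears the negative formal charge and N5 the positive one. No drawn bond breaks: C1-C7 drops to a single bond, and O3-N5 drops to a single bond.

The product `COC(OC)[C@H:7]1[CH2:1][O:3][N:5]=[N:2]1` has a five-membered ring and no formal charge. In that ring O3 stands between N5 and C1, and N2 between N5 and C7. C1 ends as a methylene group bound to O3 and C7, and C7 holds hydrogen, N2, C1 and the carbon with the methoxy groups. That outer carbon and its two methoxy groups stand outside the drawn bond changes.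

The step drawn here, read from left to right, is a 1,3-dipolar cycloaddition of nitrous oxide to an alkene. Along the path the bonds change in one stage.

The drawing leaves open the height of the barrier, the place of the transition state on the path, and how far the forming bonds have come there. Here the level is B3LYP-D3(BJ)/def2-SVP in the gas phase, energies are told in electronic energy and a barrier is measured from the complex of the two partners, save where something else is named. By bond order is meant the Wiberg bond order in the IAO basis, by charge the IAO charge.

Where on the path does the transition state lie? The transition state is reached at 47% of the stretch of the path in which the bonds change. The atoms to look at are O3, C1, N2 and C7: the point at 47% of the stretch of the path in which the bonds change has an electronic energy at B3LYP-D3(BJ)/def2-SVP in the gas phase of 27.5 kcal/mol above the complex of the two partners, with 2.06 Å for O3-C1 (bond order 0.35), 2.02 Å for N2-C7 (0.43).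

How high is the barrier? The calculation finds a barrier that comes to 27.5 kcal/mol in electronic energy above the complex of the two partners at B3LYP-D3(BJ)/def2-SVP in the gas phase. Beside it stands a barrier that comes to 31.3 kcal/mol in electronic energy above the complex of the two partners at ωB97M-V/def2-TZVP//B3LYP-D3(BJ)/def2-SVP in the gas phase.

How far along is the transition state by bond order? The two forming bonds have made 41% of their change in bond order at the transition state, on average: by that measure (under 40% early, over 60% late) it is central; where it lies on the way, in per cent of the stretch, is another measure.

Then O3-C1 and N2-C7 come up again: the point at 74% of the stretch of the path in which the bonds change has an electronic energy at B3LYP-D3(BJ)/def2-SVP in the gas phase of 18.8 kcal/mol above the complex of the two partners, with 1.81 Å for O3-C1 (bond order 0.66), 1.76 Å for N2-C7 (0.75). The path goes on beyond the point at 74% of that stretch: the energy there is still 21.9 kcal/mol above the minimum at the product end of the path. The step has a reaction energy of -3.1 kcal/mol in electronic energy between the minima at the two ends of the path at B3LYP-D3(BJ)/def2-SVP in the gas phase.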